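Reading the groups off the drawing. In `[CH:6]#[N+:2][CH2-:1]`, C6 carries one hydrogen and is triple-bonded to N2, which bears the positive charge; C1, next to N2, is a methylene end with the negative charge. In `CO[C@H](C)[CH:7]=[O:5]`, C7 is an aldehyde carbon with one hydrogen, double-bonded to O5; the carbon next to it carries a methoxy group, a methyl group and a hydrogen, and is drawn as a stereocentre. The product side is one molecule, `CO[C@H](C)[C@H:7]1[CH:6]=[N:2][CH2:1][O:5]1`. As drawn, from left to right, this step is a 1,3-dipolar cycloaddition of a nitrile ylide to a carbonyl group. Two bonds form: C6-C7 and C1-O5. They close a five-membered ring of C7, C6, N2, C1 and O5. C7-O5 drops to a single bond, and the triple bond of the ylide appears as a carbon-nitrogen double bond in the ring. The formal charges on N2 and C1 are gone. C7 is a new stereocentre, drawn with a set configuration.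

Each reaction energy is taken between the separate, relaxed molecules of the two sides; the energies are electronic, in the gas phase; both levels are run on one set of geometries, from B3LYP-D3(BJ)/def2-SVP. The reaction energy of this step is -57.3 kcal/mol at B3LYP-D3(BJ)/def2-SVP, -53.0 kcal/mol at B3LYP-D3(BJ)/def2-TZVP; that is a shift of +4.3 kcal/mol. For this class (51 counted steps), the shift has its median at +4.8 kcal/mol; +3.8 kcal/mol to +7.0 kcal/mol holds eight of ten; this step is among those counted and lies inside that span. For a further step in this class, the reaction energy at B3LYP-D3(BJ)/def2-TZVP is estimated as the one at B3LYP-D3(BJ)/def2-SVP plus 4.8 kcal/mol; 2.2 kcal/mol is the margin (how far that span reaches from its median); the margin is on the shift between the two levels alone, not on how accurate either level is. On this step: -57.3 kcal/mol plus 4.8 kcal/mol gives -52.5 kcal/mol; the value computed at B3LYP-D3(BJ)/def2-TZVP is -53.0 kcal/mol; the difference, 0.5 kcal/mol, is inside the margin. On the same geometries the more reliable ωB97M-V/def2-TZVP gives this step a reaction energy of -63.1 kcal/mol.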